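`C[C:3](=O)[O:6]/[CH:2]=[C:9](/Br)[C:7](C)=[O:8]`

What does exchanging the bromo group on C9 for a cyanomethyl group do to the barrier of the acetyl shift from O6 to O8?

The bromo member is drawn as `C[C:3](=O)[O:6]/[CH:2]=[C:9](/Br)[C:7](C)=[O:8]>>C[C:3](=O)[O:8]/[C:7](C)=[C:9](/Br)[CH:2]=[O:6]`, and the cyanomethyl member as `C[C:3](=O)[O:6]/[CH:2]=[C:9](/CC#N)[C:7](C)=[O:8]>>C[C:3](=O)[O:8]/[C:7](C)=[C:9](/CC#N)[CH:2]=[O:6]`. Both reactants carry an acetyl group on O6, and its carbonyl carbon is C3. O6 is bonded to C2, and C2 is double-bonded to C9. C9 also bears C7, a ketone carbon with a methyl group and the oxygen O8. As drawn, O8-C3 forms and O6-C3 breaks. C2-O6 rises to a double bond, and C7-C9 rises to a double bond. O8-C7 drops to a single bond, and C9-C2 drops to a single bond. The group that is changed stands on C9, and C9 is bonded to neither O6, O8 nor C3.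

The forecaster reasoned that negative character would gather on C9 and the two flanking oxygens as the ester bond loosened. It expected bromine directly on C9 to stabilise that character by inductive withdrawal. It reasoned that the methylene of the cyanomethyl group would insulate the cyano group and dilute its effect on C9. The forecaster concluded that the bromo member would have the lower barrier. It reasoned that both groups would be withdrawing and that this would limit the gap.

Unless something else is named, an energy here is an electronic energy at ωB97M-V/def2-TZVP on geometries from B3LYP-D3(BJ)/def2-SVP in the gas phase, and a barrier is counted from the reactant at its lowest located minimum. On the order of the two barriers, the blind forecast that the bromo member would have the lower barrier holds: the barrier in electronic energy above the reactant at its lowest located minimum at ωB97M-V/def2-TZVP//B3LYP-D3(BJ)/def2-SVP in the gas phase for the cyanomethyl member, 20.0 kcal/mol, is higher than that for the bromo member, 16.8 kcal/mol. The blind forecast of 1.5 kcal/mol for the gap by which the bromo member would lie below the other, both barriers taken in electronic energy above the reactant at its lowest located minimum at ωB97M-V/def2-TZVP//B3LYP-D3(BJ)/def2-SVP in the gas phase, came out 1.7 kcal/mol too small, which counts as a hit. For the exchange on C9, the barrier in electronic energy above the reactant at its lowest located minimum at ωB97M-V/def2-TZVP//B3LYP-D3(BJ)/def2-SVP in the gas phase of the bromo member lies 3.2 kcal/mol below that of the cyanomethyl member.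

At each transition state, the question concerns the two bonds at C3, the forming O8-C3 and the breaking O6-C3. O8-C3 at the transition state of the bromo member, 1.78 Å, and O6-C3, 1.79 Å, are about the same. O8-C3 at the transition state of the cyanomethyl member, 1.76 Å, and O6-C3, 1.78 Å, are about the same. The charges are IAO charges and the bond orders are of Wiberg's kind, in the IAO basis, at B3LYP-D3(BJ)/def2-SVP. Across the pair, the two members are about the same in the O8-C3 distance, the O6-C3 distance, the charge on O8, the charge on O6 and the charge on C3, all at the transition state. As for the position on the path, the transition state is central in both members. Where the step ends, the reaction energy in electronic energy between the separate, relaxed molecules of the two sides at ωB97M-V/def2-TZVP//B3LYP-D3(BJ)/def2-SVP in the gas phase for the cyanomethyl member, 3.8 kcal/mol, is higher than that for the bromo member, 1.5 kcal/mol. For the level used to optimise the geometries, the barrier in electronic energy above the reactant at its lowest located minimum at B3LYP-D3(BJ)/def2-SVP in the gas phase for the bromo member, 14.3 kcal/mol, is lower than that for the cyanomethyl member, 18.0 kcal/mol.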